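How high is the barrier of this step, and how far does that number differ from one level of theory to another?

Let us start with the bonds, in the reaction as drawn: `[cH:1]1[cH:3][cH:11][n:5][n:8][cH:7]1.CCC[CH:2]=[CH2:10]>>CCC[C@@H:2]1[C@@H:7]2[CH:1]=[CH:3][C@@H:11]([N:5]=[N:8]2)[CH2:10]1`. Two bonds have to be made, C11-C10 and C7-C2, and nothing in the drawing is broken outright. In the six-membered ring on the left, C11 is the carbon bonded to N5 and C7 the carbon bonded to N8. In the alkene, C10 is the methylene end and C2 is the carbon that carries the propyl chain. The bonding around the ring has to be redrawn as well. N5-N8 rises to a double bond, and so does C1-C3. C10-C2 drops to a single bond, and C3-C11, C1-C7, C11-N5 and N8-C7 each drop to a single bond. In the product, C7 and C11 are the bridgeheads of a bicycle, joined through C1 and C3, through N5 and N8, and through C2 and C10.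

The step drawn here, read from left to right, is a Diels-Alder reaction of an azine with an alkene or allene.

The geometries were found once: the saddle point and the minima on both sides were optimised at B3LYP-D3(BJ)/def2-SVP, and each other level below is a single point on those structures. How high is the saddle point there, and how far from that value does each other level stand? Here the level is B3LYP-D3(BJ)/def2-SVP in the gas phase, energies are told in electronic energy and a barrier is measured from the separated molecules, save where something else is named. On this footing the calculation finds a barrier of 22.7 kcal/mol at B3LYP-D3(BJ)/def2-SVP in the gas phase, in electronic energy, above the separated molecules. For the two sides of the step, it finds a reaction energy of -9.3 kcal/mol at B3LYP-D3(BJ)/def2-SVP in the gas phase, in electronic energy, between the separate, relaxed molecules of the two sides.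

Take B3LYP/6-31G(d) next. The saddle point comes out with a barrier of 31.8 kcal/mol at B3LYP/6-31G(d)//B3LYP-D3(BJ)/def2-SVP in the gas phase, in electronic energy, above the separated molecules. The two sides come out with a reaction energy of -1.9 kcal/mol at B3LYP/6-31G(d)//B3LYP-D3(BJ)/def2-SVP in the gas phase, in electronic energy, between the separate, relaxed molecules of the two sides. With B3LYP-D3(BJ)/def2-SVP as the reference, B3LYP/6-31G(d)//B3LYP-D3(BJ)/def2-SVP gives a barrier, counted from the separated molecules, that is 9.1 kcal/mol higher, in electronic energy in the gas phase.

Keep that basis set and turn to B3LYP-D3(BJ)/6-31G(d). Here the step has a barrier of 22.2 kcal/mol at B3LYP-D3(BJ)/6-31G(d)//B3LYP-D3(BJ)/def2-SVP in the gas phase, in electronic energy, above the separated molecules. Its two sides have a reaction energy of -10.0 kcal/mol at B3LYP-D3(BJ)/6-31G(d)//B3LYP-D3(BJ)/def2-SVP in the gas phase, in electronic energy, between the separate, relaxed molecules of the two sides. With B3LYP-D3(BJ)/def2-SVP as the reference, B3LYP-D3(BJ)/6-31G(d)//B3LYP-D3(BJ)/def2-SVP moves the barrier, counted from the separated molecules, by no more than 0.5 kcal/mol, in electronic energy in the gas phase: the two values count as about the same.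

Now for the two levels that share a basis set, beginning with M06-2X/6-311+G(d,p). The step has a barrier of 23.0 kcal/mol at M06-2X/6-311+G(d,p)//B3LYP-D3(BJ)/def2-SVP in the gas phase, in electronic energy, above the separated molecules. Its two sides have a reaction energy of -13.3 kcal/mol at M06-2X/6-311+G(d,p)//B3LYP-D3(BJ)/def2-SVP in the gas phase, in electronic energy, between the separate, relaxed molecules of the two sides. With B3LYP-D3(BJ)/def2-SVP as the reference, M06-2X/6-311+G(d,p)//B3LYP-D3(BJ)/def2-SVP moves the barrier, counted from the separated molecules, by no more than 0.3 kcal/mol, in electronic energy in the gas phase: the two values count as about the same.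

What of ωB97X-D/6-311+G(d,p)? The saddle point now carries a barrier of 26.0 kcal/mol at ωB97X-D/6-311+G(d,p)//B3LYP-D3(BJ)/def2-SVP in the gas phase, in electronic energy, above the separated molecules. Between the two sides stands a reaction energy of -13.0 kcal/mol at ωB97X-D/6-311+G(d,p)//B3LYP-D3(BJ)/def2-SVP in the gas phase, in electronic energy, between the separate, relaxed molecules of the two sides. With B3LYP-D3(BJ)/def2-SVP as the reference, ωB97X-D/6-311+G(d,p)//B3LYP-D3(BJ)/def2-SVP gives a barrier, counted from the separated molecules, that is 3.3 kcal/mol higher, in electronic energy in the gas phase.

One level remains, PBE0-D3(BJ)/def2-TZVP. The saddle point carries a barrier of 21.3 kcal/mol at PBE0-D3(BJ)/def2-TZVP//B3LYP-D3(BJ)/def2-SVP in the gas phase, in electronic energy, above the separated molecules. Between the two sides stands a reaction energy of -15.2 kcal/mol at PBE0-D3(BJ)/def2-TZVP//B3LYP-D3(BJ)/def2-SVP in the gas phase, in electronic energy, between the separate, relaxed molecules of the two sides. With B3LYP-D3(BJ)/def2-SVP as the reference, PBE0-D3(BJ)/def2-TZVP//B3LYP-D3(BJ)/def2-SVP gives a barrier, counted from the separated molecules, that is 1.4 kcal/mol lower, in electronic energy in the gas phase.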